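We begin with what the forecaster had in front of it: the two structures, the bonds that change, the level, the medium and what was asked. What it could not see is any calculated number. Let us write the step on the board: `CO[c:4]1[cH:8][cH:9]o[cH:7]1.c1cc(C[CH:5]=[O:2])co1>>CO[C:4]1=[CH:8][C@H:9]2O[C@@H:7]1[O:2][C@@H:5]2Cc1ccoc1`. The step drawn here, read from left to right, is a hetero-Diels-Alder reaction of a diene with a heterodienophile. Partner A is `CO[c:4]1[cH:8][cH:9]o[cH:7]1`, which bears C4, C7, C8 and C9, and partner B is `[O:2]=[CH:5]Cc1ccoc1`, which bears O2 and C5.

We read the labels off partner A. The ring oxygen stands between C7 and C9, C8 joins C9 to C4, and C4 bears the methoxy group. In partner B, C5 is the aldehyde carbon, double-bonded to O2, and a methylene group ties C5 to a second furan ring. The two bonds that form are C9-C5 and C7-O2. On the product side C8-C4 rises to a double bond, while C9-C8, C4-C7 and C5-O2 each drop to a single bond. C7 then carries two oxygens, O2 and the ring oxygen.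

The forecaster reasoned that partner A would be the nucleophile, with the methoxy group pushing further electron density into the ring. It expected the carbonyl of partner B to be the electrophile, with C5 as its electrophilic site. The forecaster pictured C9-C5 as largely formed at the transition state, and it expected C7-O2 to be clearly the longer of the two, since O2 would be a weak electrophile and rather a nucleophile. It guessed a length for each of the two. The forecaster thought that giving up the furan ring of partner A would cost energy, and it judged a simple aldehyde to be a poor partner. It expected the methoxy group and the two oxygens at C7 to help. It guessed a barrier from that balance. The forecaster concluded that the transition state would be central, since one bond would be largely formed and the other barely begun.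

Now we turn to the calculation and take the geometry up on the board. The path has a single stage, and its saddle point is exo, with the reacting atoms in a ring of six atoms. The optimised structure shows C9-C5 measuring 1.85 Å at the transition state. The forecast of 2.05 Å for C9-C5 proved 0.20 Å too long. The other new bond comes with C7-O2 measuring 2.04 Å. The forecast of 2.45 Å for C7-O2 proved 0.41 Å too long. For comparison, the path ends with C9-C5 measuring 1.57 Å at the product end of the path and C7-O2 measuring 1.44 Å.

To go on from lengths to bonding we need one convention: by bond order is meant the Wiberg bond order in the IAO basis, by charge the IAO charge, at B3LYP-D3(BJ)/def2-SVP. Around the ring of partner A the saddle point carries a bond order of 1.51 for C8-C4 at the transition state, a bond order of 1.19 for C9-C8 and a bond order of 1.19 for C4-C7. The carbonyl of partner B carries a bond order of 1.34 for C5-O2. The two forming bonds come in with a bond order of 0.60 for C9-C5 and a bond order of 0.36 for C7-O2. How far have they come? C9-C5 stands at 64% of its change in bond order, and C7-O2 stands at 39% of its change in bond order. On average the two forming bonds stand at 51% of their change in bond order. The blind forecast that the transition state would be central holds: this is a central transition state.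

We also write the charges of the carbonyl atoms on the board. The carbon opens the path with a charge of 0.28 e on C5 at the reactant end of the path and comes to a charge of 0.13 e on C5 at the transition state. The oxygen shows a charge of -0.39 e on O2 at the reactant end of the path and a charge of -0.51 e on O2 at the transition state.

Energies come next, and one convention comes with them: unless the sentence names something else, read every energy as electronic energy at ωB97M-V/def2-TZVP on geometries from B3LYP-D3(BJ)/def2-SVP in the gas phase and every barrier as measured from the separated molecules. We start from two orbitals and set the HOMO of partner A at -5.9 eV at B3LYP-D3(BJ)/def2-SVP beside the LUMO of partner B at -0.9 eV at B3LYP-D3(BJ)/def2-SVP. The gap from the HOMO of partner A to the LUMO of partner B at B3LYP-D3(BJ)/def2-SVP, 5.0 eV, is smaller than the gap from the HOMO of partner B to the LUMO of partner A at B3LYP-D3(BJ)/def2-SVP, 6.9 eV.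

Then we take the climb to the saddle point, partner by partner. The 28.9 kcal/mol of electronic energy to distort partner A, the 21.7 kcal/mol of electronic energy to distort partner B and the electronic interaction energy of -28.8 kcal/mol between them add up to the barrier of 21.8 kcal/mol in electronic energy above the separated molecules at B3LYP-D3(BJ)/def2-SVP in the gas phase.

What does a change of medium do to this barrier? At B3LYP-D3(BJ)/def2-SVP, in electronic energy, the SMD (solvation model based on density) continuum model of acetonitrile in place of the gas phase moves the barrier, counted from the separated molecules, by 0.4 kcal/mol: the two values count as about the same. The second medium on our board is toluene. At B3LYP-D3(BJ)/def2-SVP, in electronic energy, the SMD (solvation model based on density) continuum model of toluene in place of the gas phase moves the barrier, counted from the separated molecules, by 0.4 kcal/mol: the two values count as about the same.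

Across the whole step the calculation has a -5.4 kcal/mol reaction energy at ωB97M-V/def2-TZVP//B3LYP-D3(BJ)/def2-SVP in the gas phase, in electronic energy, between the separate, relaxed molecules of the two sides.

We finish with the barrier itself, method by method: on the geometries optimised at B3LYP-D3(BJ)/def2-SVP, the saddle point's and those of the minima on both sides, the barrier in electronic energy above the separated molecules in the gas phase comes to 21.8 kcal/mol at B3LYP-D3(BJ)/def2-SVP, 18.0 kcal/mol at PBE0-D3(BJ)/def2-SVP, 20.5 kcal/mol at PBE0-D3(BJ)/def2-TZVP, 24.6 kcal/mol at ωB97X-D/6-311+G(d,p) and 23.9 kcal/mol at ωB97M-V/def2-TZVP. The blind forecast of 24.0 kcal/mol for the barrier in electronic energy above the separated molecules at ωB97M-V/def2-TZVP//B3LYP-D3(BJ)/def2-SVP in the gas phase proved 0.1 kcal/mol too high, which counts as a hit.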